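Which bonds have to be made and broken in `C/[CH:4]=[CH:3]\[CH2:1][O:7]/[CH:2]=[CH:9]/c1cc(F)cc(F)c1>>C[C@H:4]([CH:3]=[CH2:1])[C@H:9](c1cc(F)cc(F)c1)[CH:2]=[O:7]`? C9-C4 forms and O7-C1 breaks. C9 carries the benzene ring with its two fluorine atoms, C4 carries the methyl group, and O7 links C1 to C2 in the reactant.

As drawn, from left to right, this step is a Claisen-type [3,3]-sigmatropic rearrangement of an allyl vinyl or allyl aryl ether, sulfide or amine.

What else changes in the drawing? C2-O7 rises to a double bond, and this gives the carbonyl group of the product. C1-C3 rises to a double bond, and this gives the vinyl group on C4. C9-C2 drops to a single bond, and C3-C4 drops to a single bond.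

What does the calculation find at the saddle point? Optimised at B3LYP-D3(BJ)/def2-SVP, it has a ring of six reacting atoms, C1, C3, C4, C9, C2 and O7, and the ring is a boat. The minima on both sides were optimised at that same level. Every other level in this text is a single point on those structures.

How high is the barrier at the level of the geometries, and what do the other two levels give on the same structures? Energies are given in electronic energy at B3LYP-D3(BJ)/def2-SVP in the gas phase and a barrier is counted from the reactant at its lowest located minimum, unless something else is named. The path from the reactant to this saddle point has a barrier that comes to 29.6 kcal/mol above the reactant at its lowest located minimum, in electronic energy at B3LYP-D3(BJ)/def2-SVP in the gas phase.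

What comes out with the other functional and the same basis set? The single point on these structures brings a barrier that comes to 37.5 kcal/mol above the reactant at its lowest located minimum, in electronic energy at ωB97X-D/def2-SVP//B3LYP-D3(BJ)/def2-SVP in the gas phase.

And with that functional and the other basis set? Here the saddle point stands at a barrier that comes to 34.5 kcal/mol above the reactant at its lowest located minimum, in electronic energy at ωB97X-D/6-311+G(d,p)//B3LYP-D3(BJ)/def2-SVP in the gas phase.

Now the far end of the path, where the product stands against the reactant. The geometries' own level brings a reaction energy of -10.5 kcal/mol between the reactant and the product, each at its lowest located minimum, in electronic energy at B3LYP-D3(BJ)/def2-SVP in the gas phase. The next single point brings a reaction energy of -13.3 kcal/mol between the reactant and the product, each at its lowest located minimum, in electronic energy at ωB97X-D/def2-SVP//B3LYP-D3(BJ)/def2-SVP in the gas phase. The remaining one brings a reaction energy of -14.8 kcal/mol between the reactant and the product, each at its lowest located minimum, in electronic energy at ωB97X-D/6-311+G(d,p)//B3LYP-D3(BJ)/def2-SVP in the gas phase.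

How far do the barriers lie from the one at the level of the geometries? Going from B3LYP-D3(BJ)/def2-SVP to ωB97X-D/def2-SVP//B3LYP-D3(BJ)/def2-SVP, in electronic energy in the gas phase, raises the barrier, counted from the reactant at its lowest located minimum, by 7.9 kcal/mol. For the remaining single point, going from B3LYP-D3(BJ)/def2-SVP to ωB97X-D/6-311+G(d,p)//B3LYP-D3(BJ)/def2-SVP, in electronic energy in the gas phase, raises the barrier, counted from the reactant at its lowest located minimum, by 4.9 kcal/mol.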